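`O=[C:7]([N:9]=[N+:5]=[N-:8])[C:6]1(c2ccccc2Cl)CC1>>[N:8]#[N:5].O=[C:7]=[N:9][C:6]1(c2ccccc2Cl)CC1`

`COC[C:6]1([C:7](=O)[N:9]=[N+:5]=[N-:8])CC1>>COC[C:6]1([N:9]=[C:7]=O)CC1.[N:5]#[N:8]`

As drawn, from left to right, either reaction is a Curtius rearrangement.

One group separates the two structures: C6 bears a 2-chlorophenyl group in the 2-chlorophenyl member and a methoxymethyl group in the methoxymethyl member. The remainder of the drawing is common to both. Each reactant is an acyl azide built on a cyclopropane ring. One ring carbon, C6, carries the varied group and also the carbonyl carbon C7. C7 holds the oxygen and is bonded to N9, the nitrogen at the head of the azide chain N9, N5, N8; the formal charges stand on N5, positive, and N8, negative.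

In the 2-chlorophenyl group a benzene ring is bonded directly to C6, and chlorine stands on the ring carbon next to the point of attachment. In the methoxymethyl group a methylene carbon is bonded to C6, and that carbon carries an oxygen with a methyl group on it. In both members the varied group therefore sits on a reacting atom: at C6, C6-N9 forms and C6-C7 breaks. N9-N5 breaks as well, C7-N9 rises to a double bond, and N5-N8 rises to a triple bond. N5 and N8 leave as dinitrogen, a product of both reactions. The other product in each is an isocyanate: N9 is bonded to C6 and doubly bonded to C7, C7 keeps its oxygen, and the cyclopropane ring carries the varied group on C6.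

For either member a barrier is the height above the reactant at its lowest located minimum; all barriers here are electronic energies in the gas phase; no structure is optimised anew for either level: the geometries are those of B3LYP-D3(BJ)/def2-SVP; which barrier is the lower is said only for gaps over 1.0 kcal/mol.

At B3LYP-D3(BJ)/def2-SVP one finds a barrier of 40.0 kcal/mol for the 2-chlorophenyl member and of 41.2 kcal/mol for the methoxymethyl member; the 2-chlorophenyl member's is the lower by 1.2 kcal/mol.

The 2-chlorophenyl member's barrier stands at 34.3 kcal/mol and the methoxymethyl member's at 34.8 kcal/mol at B3LYP-D3(BJ)/def2-TZVP: the two lie 0.5 kcal/mol apart, too close to call.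

Between B3LYP-D3(BJ)/def2-SVP and B3LYP-D3(BJ)/def2-TZVP the two barriers move by -5.7 kcal/mol (the 2-chlorophenyl member) and -6.4 kcal/mol (the methoxymethyl member): the gap (the methoxymethyl member's barrier less the 2-chlorophenyl member's) goes from +1.2 kcal/mol to +0.5 kcal/mol and so moves by 0.7 kcal/mol.

For the 297 pairs counted in this class, which 203 reactions make up, by size, the median move is 5.7 kcal/mol for a barrier and 0.2 kcal/mol for a gap, and eight gaps of ten move by 0.6 kcal/mol or less; among the 146 pairs with a called gap at B3LYP-D3(BJ)/def2-SVP the order is the same at B3LYP-D3(BJ)/def2-TZVP for 129, the other way round for none and too close to call for 17; the count holds this pair too.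

Should a further pair of this class come up, take the gap at B3LYP-D3(BJ)/def2-SVP as the estimate of the gap at B3LYP-D3(BJ)/def2-TZVP, usually to within 0.6 kcal/mol; against a gap's 0.2 kcal/mol, a barrier's own median move is 5.7 kcal/mol: twice as much or more; what is counted is how the change of level carries through a pair, not the error of either level.

This pair's own move of the gap, 0.7 kcal/mol, lies beyond the 0.6 kcal/mol of eight in ten; the pair's order, called at B3LYP-D3(BJ)/def2-SVP, comes too close to call at B3LYP-D3(BJ)/def2-TZVP.

How often such an estimate holds was counted on some computed cases of the class; for further cases it may hold less often.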